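Study note, the step as drawn: `CC(C)[C@H:1]([C:4](=[O:9])[O-:8])[N+:2](=[O:3])[O-:10]>>CC(C)/[CH:1]=[N+:2](\[O-:3])[O-:10].[C:4](=[O:9])=[O:8]`.

On seeing these structures, the forecaster thought of the nitro group on C1. The electron pair left on C1 would not stay there as a bare carbanion; it would spread over the nitro group onto O3 and O10.

The step drawn here, read from left to right, is a loss of carbon dioxide from a nitroacetate anion.

Reading the drawing for myself: C1 carries the isopropyl group, the nitro group, the carboxylate and one hydrogen. C4 is the carboxylate carbon, with O8 and O9 on it, and N2 holds O3 and O10. The one bond drawn as breaking is C4-C1. On the right, C1-N2 rises to a double bond, N2-O3 drops to a single bond, O8-C4 rises to a double bond, and C4 stands in carbon dioxide between O8 and O9.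

Back to the forecaster. The forecaster reasoned that a well-stabilised anion would keep the barrier down. It argued that charge moving from the carboxylate to the nitro oxygens would leave the continuum no strong bias on that barrier. The forecaster reasoned that the carboxylate carbon would have to approach linearity as carbon dioxide formed, and it expected C4-C1 to be stretched considerably at the saddle point. The forecaster judged that the products would lie level with the reactant or slightly below it in electronic energy. It pictured the bond as already well extended, with charge shifted into the nitro group. It concluded that the transition state should be central.

Now the calculation. The path runs in one stage, and the saddle point has a single imaginary frequency of 361i cm-1.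

Take the breaking bond next: the optimised structures have a C4-C1 distance of 1.58 Å at the reactant end of the path and a C4-C1 distance of 2.31 Å at the transition state. The forecast of 2.10 Å for C4-C1 came out 0.21 Å too short.

Energies need one convention, noted here for later: unless the sentence names something else, read every energy as electronic energy at ωB97M-V/def2-TZVP on geometries from B3LYP-D3(BJ)/ma-def2-SVP (with p functions on hydrogen) in a conductor-like polarizable continuum model of water and every barrier as measured from the minimum at the reactant end of the path; the geometries were optimised in that medium too. The step comes with a barrier that comes to 18.9 kcal/mol above the minimum at the reactant end of the path, in electronic energy at ωB97M-V/def2-TZVP//B3LYP-D3(BJ)/ma-def2-SVP (with p functions on hydrogen) in a conductor-like polarizable continuum model of water. The blind forecast of 24.0 kcal/mol for the barrier in electronic energy above the minimum at the reactant end of the path at ωB97M-V/def2-TZVP//B3LYP-D3(BJ)/ma-def2-SVP (with p functions on hydrogen) in a conductor-like polarizable continuum model of water came out 5.1 kcal/mol too high.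

For the step as a whole, the calculation has a 12.2 kcal/mol reaction energy between the minima at the two ends of the path, in electronic energy at ωB97M-V/def2-TZVP//B3LYP-D3(BJ)/ma-def2-SVP (with p functions on hydrogen) in a conductor-like polarizable continuum model of water. At this level and between these minima, the products lie above the reactant, so the forecast that they would lie level with it or slightly below does not hold.

On to the electrons, with one more convention to keep in mind: the charges are IAO charges and the bond orders are of Wiberg's kind, in the IAO basis, at B3LYP-D3(BJ)/ma-def2-SVP (with p functions on hydrogen). The charges come as pairs along the path. C4 carries a charge of 0.52 e on C4 at the reactant end of the path and a charge of 0.63 e on C4 at the transition state. On C1 the pair is a charge of -0.11 e on C1 at the reactant end of the path and a charge of -0.21 e on C1 at the transition state.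

Then the bonds at the saddle point, one group of atoms at a time. Around the carbon of the departing carbon dioxide, the structure has an O8-C4 bond order of 1.80 and a C4-O9 bond order of 1.81. Around the nitrogen, it has a C1-N2 bond order of 1.31, an N2-O3 bond order of 1.26 and an N2-O10 bond order of 1.24. The bond that breaks has a C4-C1 bond order of 0.21, and C4-C1 stands at 76% of its change in bond order.

Last item in these notes, the position of the saddle point on the path. The blind forecast that the transition state would be central does not hold: the transition state is late.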